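Reading the drawing: `C[C:6]([CH:3]=[CH2:2])=[CH2:1].N#C[C:8]#[C:9]C#N>>C[C:6]1=[CH:3][CH2:2][C:8](C#N)=[C:9](C#N)[CH2:1]1`. A methyl group sits on C6, the inner carbon next to the reacting end C1, and C6 bears no hydrogen. C1 and C2, the two reacting ends of this molecule, are both methylene carbons, and C3, next to C2, bears one hydrogen. C8 and C9 each bear one cyano group and are joined to each other by a triple bond. One molecule is isoprene, a chain C1, C6, C3, C2 with its double bonds at C6-C1 and C2-C3 and a methyl branch. The other is dicyanoacetylene, the alkyne with a cyano group at either end. In one step C2-C8 and C1-C9 form, and the atoms C1, C6, C3, C2, C8 and C9 close to a ring. In the same step C6-C1 and C2-C3 each drop to a single bond, C3-C6 rises to a double bond and C8-C9 drops to a double bond. The product carries a ring of six carbons; C1 and C2 are now ring methylenes, each bound to a carbon that bears a cyano group.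

The numbers of 36 reactions of our own computing, each, as drawn, a Diels-Alder reaction with an alkyne as the dienophile, stand together on a card (a summary in numbers, counted over reactions of one class) of this reaction's class; all of them pair cyanoacetylene or dicyanoacetylene with a cyclopentadiene or a furan that bears one group, or with a 1,3-butadiene that bears one or two groups; they have 10 to 11 non-hydrogen atoms in all. A barrier counts from the separated molecules; all energies are electronic, at ωB97M-V/def2-TZVP//B3LYP-D3(BJ)/def2-SVP in the gas phase. 17.5 kcal/mol is the card's median barrier, and 15.7 kcal/mol to 22.2 kcal/mol holds eight of ten of its barriers. Tried on its own members, each left out in turn, the median of the others misses the calculated barrier by 2.0 kcal/mol on the mean; 64% of these estimates lie within two kcal/mol. The estimate for this reaction is 17.5 kcal/mol: the median of the members beside it. For this reaction the calculation gives a barrier of 15.3 kcal/mol. Among the card's barriers this one lies under the lower end of the span that holds eight of ten. By 2.2 kcal/mol the estimate is too high: a miss about as large as the card's mean error, 2.0 kcal/mol. The card tells the two forming bonds by their length: in each of its reactions the shorter one and the longer one; at the saddle point, for the shorter forming bond (C1-C9 here) the card's middle eight tenths run from 1.97 Å to 2.21 Å, the card's estimate is 2.07 Å, the calculated length 2.27 Å; for the longer forming bond (C2-C8 here) the card's middle eight tenths run from 2.37 Å to 2.76 Å, the card's estimate is 2.52 Å, the calculated length 2.36 Å.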